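Which bonds have to be made and broken in `CC(=O)[C:2]#[N+:4][N-:9]C.CO[C:5]#[CH:1]>>CO[c:5]1[c:2](C(C)=O)[n:4][n:9](C)[cH:1]1`?

As drawn, from left to right, this step is a 1,3-dipolar cycloaddition of a nitrile imine to an alkyne.

Two bonds form, C2-C5 and N9-C1. The drawing marks none as broken: C2-N4 and C5-C1 are each drawn triple on the left, and each stands as a ring bond on the right.

What sits at the reacting atoms? In the nitrile imine, the chain C2, N4, N9 carries the positive formal charge on N4 and the negative one on N9. C2 bears an acetyl group, and N9 bears a methyl group. In the alkyne, C5 bears a methoxy group and C1 bears a hydrogen.

Which end meets which? The carbon with the acetyl group meets the carbon with the methoxy group, and the nitrogen with the methyl group meets the carbon with the hydrogen.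

What does the product look like? It is a neutral five-membered ring of three carbons and two adjacent nitrogens, in the sequence C5, C2, N4, N9, C1. Its acetyl and methoxy groups stand on neighbouring ring carbons, and its one ring hydrogen stands next to the methylated nitrogen.

All barriers rest on electronic energies from B3LYP-D3(BJ)/def2-SVP; a solvent model enters by single points alone, on the geometries optimised in the gas phase; as its zero a barrier has the separated molecules.

For this step a barrier of 5.5 kcal/mol in the gas phase stands beside one of 7.9 kcal/mol in a conductor-like polarizable continuum model of acetonitrile; that makes a shift of +2.4 kcal/mol.

Taking the 341 counted steps of the class together, this change of medium moves the barrier by +2.1 kcal/mol in the median; +1.3 kcal/mol to +3.1 kcal/mol covers eight of ten steps; this step is one of the counted; it lies within that span.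

As for a further step of this class, the class's rule gives that step's barrier in the conductor-like model of acetonitrile as the one in the gas phase plus 2.1 kcal/mol, plus or minus 1.0 kcal/mol, the farthest that the span runs from its median; such a margin leaves the continuum model's own error aside.

Carried out on this step, the rule gives 5.5 kcal/mol plus 2.1 kcal/mol, that is 7.6 kcal/mol; in the conductor-like model of acetonitrile the calculation finds 7.9 kcal/mol; the gap, 0.3 kcal/mol, lies inside the margin; the barrier in the gas phase, left as it is, lies 2.4 kcal/mol from the value computed in the conductor-like model of acetonitrile.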